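`c1ccc([C:10]2=[CH:2][C:9](=[O:8])[C:3](=[O:6])[O:7]2)c(C2OCCO2)c1`

Which bonds have to be broken and which made among O7-C3, C3-C9, O7-C10, C2-C10, C9-C2 and C3-O6 in `c1ccc([C:10]2=[CH:2][C:9](=[O:8])[C:3](=[O:6])[O:7]2)c(C2OCCO2)c1>>c1ccc([C:10]([CH:2]=[C:9]=[O:8])=[O:7])c(C2OCCO2)c1.[C-:3]#[O+:6]`?

As drawn, from left to right, this step is a loss of carbon monoxide from a furan-2,3-dione to an alpha-oxoketene.

What is the starting molecule? It is a five-membered ring of C10, C2, C9, C3 and O7. O7 is the one ring oxygen, bonded to C10 and to C3. C3 carries O6 outside the ring as a carbonyl group and is bonded to C9, which carries O8 as a second carbonyl group, so the two carbonyl carbons are neighbours. C2 bears one hydrogen and is joined to C10 by the one carbon-carbon double bond of the ring.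

What sits at the reacting atoms beyond that ring? C10 bears a benzene ring. On the ring carbon next to the point of attachment stands a dioxolane ring, joined through its carbon between the two oxygens. The atoms of the benzene ring and the dioxolane ring carry no labels, and none of their bonds is among those that change.

Which bonds are lost? O7-C3 breaks, and C3-C9 breaks. Both belong to the five-membered ring and both end on C3, so the ring opens and C3 departs with O6 as a separate molecule. No new bond joins two atoms that were apart in the reactant.

What do the remaining bonds become? O7-C10 rises to a double bond, which makes O7 a ketone oxygen on C10. C2-C10 drops to a single bond. C9-C2 rises to a double bond, and C9, bonded to C2 and O8 by two double bonds, is the ketene carbon, while C2 keeps its hydrogen. C3-O6, a double bond in the ring, is the triple bond of the small product.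

Both barriers count from the reactant at its lowest located minimum, at B3LYP-D3(BJ)/def2-SVP, with geometries and harmonic frequencies of that level, as an ideal gas at 298.15 K and 1 atm; in this class one molecule passes through the saddle point. Added here are the changes in zero-point energy and thermal enthalpy and the entropy term, which is minus the temperature times the change in entropy. In electronic energy 29.9 kcal/mol, in free energy 24.9 kcal/mol: this reaction's correction comes to -5.0 kcal/mol. By itself the entropy term is -2.8 kcal/mol: on one molecule's way to the saddle point, translation and nearly all rotation stay as they were. Four in five of 313 counted reactions of the class show a correction from -4.5 kcal/mol to -3.2 kcal/mol, median -4.0 kcal/mol; here it lies under that range. Among these reactions a correction of -4.0 kcal/mol brought the electronic barrier to the one in free energy, within a margin of 0.8 kcal/mol, in at least four cases in five. What the median correction gives here, 25.9 kcal/mol, misses the computed 24.9 kcal/mol by 1.0 kcal/mol: outside the margin.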